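`C[C:5](C)([S@+:2](c1ccc(Br)cc1)[CH2-:1])[CH3:3]>>Brc1ccc([S:2][CH3:1])cc1.C[C:5](C)=[CH2:3]`

`C[C:5](C)([S@@+:2](c1ccc(C#N)cc1)[CH2-:1])[CH3:3]>>N#Cc1ccc([S:2][CH3:1])cc1.C[C:5](C)=[CH2:3]`

One class holds both reactions shown: taken from left to right as drawn, either one is an alpha',beta elimination of a free sulfonium ylide over five centres, the ylide carbon taking the beta hydrogen, giving an alkene and a sulfide.

The single change between the two structures is one group on the aryl ring at S2: a bromine atom in the 4-bromophenyl member, a cyano group in the 4-cyanophenyl member. The left-hand side of each reaction is one molecule, in which S2 carries a positive formal charge and three carbon substituents: that aryl ring, the methylene carbon C1 with a negative formal charge, and a tert-butyl group bound through C5, of whose methyl groups one is labelled C3 and holds H3. The right-hand side is two molecules: a methyl aryl sulfide, in which C1 is now a methyl carbon on S2 and both formal charges are gone, and an alkene that contains C5 and C3. The same bonds change in both members. H3-C1 forms. H3-C3 and C5-S2 break. C3-C5 rises to a double bond. The bromine atom or cyano group sits further off on each side: on the ring carbon opposite the one bonded to S2, so that the whole ring lies between the group and S2.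

Reaction energies are ranked with their signs, the more negative being the lower, and not ranked at 1.0 kcal/mol or less apart; either member's reaction energy is a difference between the separate, relaxed molecules of the two sides: right-hand side less left-hand side; what is compared throughout is the electronic reaction energy in the gas phase; structures are not part of the comparison: reactants and products are those optimised at B3LYP-D3(BJ)/def2-SVP for both levels. Taken at B3LYP-D3(BJ)/def2-SVP, the reaction energy is -33.0 kcal/mol in the 4-bromophenyl member's case and -34.2 kcal/mol in the 4-cyanophenyl member's; the two differ by 1.2 kcal/mol, with the 4-cyanophenyl member the lower. The reaction energies at ωB97M-V/def2-TZVP are -30.1 kcal/mol (the 4-bromophenyl member) and -31.2 kcal/mol (the 4-cyanophenyl member); the difference comes to 1.1 kcal/mol, and the lower value belongs to the 4-cyanophenyl member. Subtracting the 4-bromophenyl member's reaction energy from the 4-cyanophenyl member's gives the energy of a formal exchange: the 4-cyanophenyl member's reaction forwards, the 4-bromophenyl member's backwards. From B3LYP-D3(BJ)/def2-SVP to ωB97M-V/def2-TZVP, +2.9 kcal/mol is the shift of the 4-bromophenyl member's reaction energy and +3.0 kcal/mol that of the 4-cyanophenyl member's; with its sign, the difference is -1.2 kcal/mol before and -1.1 kcal/mol after the change, 0.1 kcal/mol apart. From 38 reactions of this class 45 pairs were formed and counted: 0.7 kcal/mol is the median size of a difference's change, 1.8 kcal/mol that of a reaction energy's shift; in eight pairs out of ten the change is 1.7 kcal/mol or less; for the 33 pairs that can be ranked at B3LYP-D3(BJ)/def2-SVP, the ranking at ωB97M-V/def2-TZVP is the same in 26, reversed in 1 and too close to call in 6; the pairs counted for the class include this pair. Given a further pair from this class, the difference at B3LYP-D3(BJ)/def2-SVP is kept as the estimate at ωB97M-V/def2-TZVP, with 1.7 kcal/mol either way covering eight cases out of ten; of the 33 ranked pairs the ranking survives in 26; for a single reaction energy the median shift is 1.8 kcal/mol: at least twice a difference's 0.7 kcal/mol; what is measured is the change of level, not the error of either level. This pair: a change of 0.1 kcal/mol in the difference, within the 1.7 kcal/mol that covers eight pairs in ten; the 4-cyanophenyl member stays the lower member, at B3LYP-D3(BJ)/def2-SVP and at ωB97M-V/def2-TZVP.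

How often such an estimate holds was counted on some computed cases of the class; for further cases it may hold less often.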